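Question: for `[c:6]1(c(C)nn(CCCN2CCCN(CC2)c2ccc(C)cc2)c(=O)c1N)[CH:5]=[CH2:8].F[C:3](F)F>>c1cc(C)ccc1N1CCCN(CC1)CCCn1nc([c:6]([CH:5][CH2:8][C:3](F)(F)F)c(c1=O)N)C`, how high is the barrier, and how long is the forming C8-C3 bond at the saddle point?

The forecaster could see the structures and the bonds that change, but it could see no number of the calculation. The substrate carries a vinyl group, made up of C5 and C8, on ring carbon C6 of a six-membered ring with two adjacent nitrogens. C6 lies between a carbon bearing a methyl group and a carbon bearing an amino group. A propyl chain links one ring nitrogen to a seven-membered ring with two nitrogens. C8 is the methylene end of the vinyl group, and C3 is the carbon of the trifluoromethyl radical. C8-C3 is the one bond that forms. In the product C5 is the radical centre, and C8-C5 falls to a single bond. As drawn, the step is an addition of a carbon radical at the methylene end of a vinyl arene.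

The forecaster reasoned that the trifluoromethyl radical was electrophilic and highly reactive. It reasoned that the neighbouring amino group would enrich the ring and raise the alkene's highest occupied level. It expected polar charge transfer toward the fluorinated radical at the saddle point. The forecaster judged the step to be strongly exothermic in electronic terms. The forecaster concluded that such driving force and polar assistance would give a very early transition state. It expected a long forming C8-C3 bond there, with little pyramidalisation at C8. The activated substrate should stretch that bond slightly beyond its value for a simple alkene. The forecaster pictured a loosely bound pair of partners ahead of the climb. It reasoned that the radical would lose its soft motions at the more organised transition state. Those lost motions should add a free energy penalty to the electronic barrier.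

The zero is the two partners' complex, with gas-phase free energy (1 atm, 298 K, Grimme's treatment of low modes). The source of the coordinates and energies is the neural network potential OrbMol v2.

The calculation arrives at a barrier of 3.6 kcal/mol. The blind forecast of 3.5 kcal/mol for the barrier ended up 0.1 kcal/mol too low. The balance of the step is a -42.1 kcal/mol reaction energy, from start to end of the path. Just one starting arrangement and conformer of the partners was followed.

Bond lengths come next, picture by picture. The vinyl unit and its link to the ring show C8-C5 of length 1.33 Å at the reactant end beside C5-C6 of length 1.47 Å at the reactant end. The other side has C8-C3 measuring 1.51 Å at the path's product end, with a C8-C5 separation of 1.50 Å at the end of the path and C5-C6 measuring 1.39 Å in the path's last minimum. Between these two pictures stands the saddle point, with C8-C5 of length 1.34 Å in the transition structure, C5-C6 measuring 1.46 Å at the saddle point and C8-C3 measuring 2.62 Å at the saddle point. The forecast of 2.40 Å for C8-C3 was 0.22 Å too short. The potential approximates ωB97M-V with def2-TZVPD.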